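`FC(F)[C:8]#[N+:7][S-:4].CC(C)(C)[C:2]#[CH:9]`

The bonds to change carry the labels C8-C2, S4-C9, C8-N7 and C2-C9 in this drawing: `FC(F)[C:8]#[N+:7][S-:4].CC(C)(C)[C:2]#[CH:9]>>CC(C)(C)[c:2]1[c:8](C(F)F)[n:7][s:4][cH:9]1`. The step drawn here, read from left to right, is a 1,3-dipolar cycloaddition of a nitrile sulfide to an alkyne.

The nitrile sulfide, `FC(F)[C:8]#[N+:7][S-:4]`, is a short chain of three reacting atoms: C8, N7 and S4. C8 bears a difluoromethyl group and is joined to N7 by a triple bond. N7 stands in the middle of the chain and carries the formal positive charge. S4, at the other end, carries the formal negative charge and has no further substituent.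

The alkyne, `[CH:9]#[C:2]C(C)(C)C`, is a terminal one, with its triple bond between C2 and C9. C2 bears a tert-butyl group, and C9 bears one hydrogen.

Two bonds form, and each joins an end of the chain to an end of the alkyne. C8-C2 forms between the carbon with the difluoromethyl group and the carbon with the tert-butyl group. S4-C9 forms between the sulfur and the alkyne carbon with the hydrogen. Nothing comes off either molecule: every atom of both partners reappears on the right of the arrow. C8-N7 and C2-C9 are drawn as triple bonds on the left and as ring bonds on the right, with their atoms still joined. N7 and S4 also stay joined.

The product, `CC(C)(C)[c:2]1[cH:9][s:4][n:7][c:8]1C(F)F`, is an isothiazole: its new feature is a five-membered ring of C2, C8, N7, S4 and C9, with the tert-butyl group on C2, the difluoromethyl group on C8 and the hydrogen on C9. The formal charges on N7 and S4 are gone from the drawing.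

In this class two molecules meet at the saddle point; level, geometries and harmonic frequencies: B3LYP-D3(BJ)/def2-SVP; ideal gases, 298.15 K, 1 atm each; barriers count from the separated molecules. From electronic to Gibbs free energy a barrier adds three changes: zero-point energy, thermal enthalpy, and entropy times minus the temperature. This reaction's barrier: 5.9 kcal/mol in electronic energy, 19.0 kcal/mol in free energy; the correction is +13.1 kcal/mol. Two molecules become one unit at the saddle point, so free motion turns into vibration: the entropy term alone comes to +12.6 kcal/mol. Over 337 counted reactions of the class: a median of +12.0 kcal/mol, +10.6 kcal/mol to +13.8 kcal/mol for four in five; here it lies inside that range. What to try on a further reaction of the class: add 12.0 kcal/mol, allow a margin of 1.8 kcal/mol; at least four cases in five stayed inside that. Here: 5.9 kcal/mol plus 12.0 kcal/mol makes 17.9 kcal/mol, against 19.0 kcal/mol computed: 1.1 kcal/mol apart, inside the margin.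

How often such an estimate holds was counted on some computed cases of the class; for further cases it may hold less often.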